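Student: When someone quotes "the barrier" for closing this triene to a ring, which number do they mean?

Tutor: Start with the structures. The reactant `Clc1cccc(/[C:3](=[CH:9]/[CH:6]=[CH2:5])[CH:7]=[CH2:2])c1` has a chlorophenyl group on C3. C3 also carries the vinyl arm made of C7 and C2, and it is doubly bonded to C9, which leads on through C6 to the methylene end C5. The product is `Clc1cccc([C:3]2=[CH:7][CH2:2][CH2:5][CH:6]=[CH:9]2)c1`. C5-C2 forms, so a ring closes. C6-C9 rises to a double bond and C3-C7 rises to a double bond. C5-C6 drops to a single bond, C9-C3 drops to a single bond, and C7-C2 drops to a single bond. The aryl group stays on C3 throughout.

From the structures alone, the forecaster reasoned that both arms would have to turn inward before the ends could meet. It expected the lowest reactant minimum to have the arms turned outward, so that folding would be part of the cost. The forecaster judged that the aryl group on C3 would push the barrier slightly beyond that of the bare parent triene. For the reaction energy, the forecaster argued that trading a pi bond for a sigma bond should pay well, while the lost triene conjugation should take some of it back.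

Now a convention is needed: barriers are counted from the reactant at its lowest located minimum; unless something else is named they are given in electronic energy, in the gas phase, at ωB97M-V/def2-TZVP//B3LYP-D3(BJ)/def2-SVP. With that fixed, the saddle point stands as a 29.2 kcal/mol barrier in electronic energy above the reactant at its lowest located minimum at ωB97M-V/def2-TZVP//B3LYP-D3(BJ)/def2-SVP in the gas phase. The blind forecast of 31.0 kcal/mol for the barrier in electronic energy above the reactant at its lowest located minimum at ωB97M-V/def2-TZVP//B3LYP-D3(BJ)/def2-SVP in the gas phase was 1.8 kcal/mol too high, which counts as a hit. On the energy of the product side, the blind forecast of -18.0 kcal/mol for the reaction energy in electronic energy between the separate, relaxed molecules of the two sides at ωB97M-V/def2-TZVP//B3LYP-D3(BJ)/def2-SVP in the gas phase was 2.9 kcal/mol too high.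

Then walk through the kinds of energy, one at a time. Begin with the vibrations at rest: going from electronic energy to electronic energy with zero-point energy at B3LYP-D3(BJ)/def2-SVP in the gas phase moves the barrier, counted from the reactant at its lowest located minimum, by 0.2 kcal/mol, which counts as about the same. With thermal terms, the calculation gives a 28.3 kcal/mol barrier in enthalpy above the reactant at its lowest located minimum at ωB97M-V/def2-TZVP//B3LYP-D3(BJ)/def2-SVP in the gas phase. The free energy of activation is the difference in free energy between the saddle point and the reactant, that is, the enthalpy difference with the entropy term at the chosen temperature taken in. For this closure it comes out as a 29.8 kcal/mol barrier in free energy (harmonic, 1 atm) above the reactant at its lowest located minimum at ωB97M-V/def2-TZVP//B3LYP-D3(BJ)/def2-SVP in the gas phase. Treating the low modes after Grimme leaves a 29.8 kcal/mol barrier in free energy (low modes after Grimme, 1 atm) above the reactant at its lowest located minimum at ωB97M-V/def2-TZVP//B3LYP-D3(BJ)/def2-SVP in the gas phase. Finally the standard state: going from electronic energy to free energy (harmonic, 1 M) at B3LYP-D3(BJ)/def2-SVP in the gas phase moves the barrier, counted from the reactant at its lowest located minimum, by 0.6 kcal/mol, which counts as about the same.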